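I start with what the forecaster could see. It had the two structures, the list of bonds that change, the level of theory and the medium. It had no number from the calculation. I put myself in the same seat and read the drawing.

The reactant is `N[C:6](=O)[O:2]/[CH:8]=[CH:5]/O`. The product is `N[C:6](=O)[C@H:5](O)[CH:8]=[O:2]`. C6 is the carbonyl carbon that bears the amino group. In the reactant it hangs on O2. O2 sits on C8, and C8 is doubly bonded to C5, which carries a hydroxyl group. In the product C6 sits on C5 instead. That fixes the bookkeeping. C6-C5 forms. C6-O2 breaks. C8-O2 rises to a double bond and C8-C5 drops to a single bond. The reacting atoms are O2, C8, C5 and C6, so the transition state has a ring of four atoms. One group walks from oxygen to carbon across a two-carbon bridge.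

Now the forecaster's reasoning. The forecaster reasoned that a shift through four centres is formally disfavoured. It thought that a migrating acyl-type carbon could call on an in-plane lone pair of the carbonyl oxygen and on the perpendicular pi system, and that this would bring the barrier down from that of an all-carbon case. The forecaster argued that the hydroxyl group on C5 would make that carbon the electron-rich end and let it attack C6, but this premise is mistaken, since an enol's hydroxyl group enriches the far carbon, here C8. It reasoned that the amino group would steady the positive character building up on C6 as the bond to O2 stretched. The forecaster expected a step that releases energy, with both partial bonds still long and alike in the ring. The forecaster concluded that the saddle point should be central.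

That is the forecast. I go on to the optimised saddle point, and I take geometry before energy.

I ask about the new bond. The optimised structure has C6-C5 measuring 2.19 Å at the transition state, against C6-C5 measuring 1.55 Å at the product end of the path. On this distance, the blind forecast of 2.05 Å for C6-C5 at the transition state is 0.14 Å shorter than the calculated value and counts as a hit.

Then the bond that goes. Here the calculation finds C6-O2 measuring 1.87 Å, set beside C6-O2 measuring 1.36 Å at the reactant end of the path. The blind forecast of 1.85 Å for C6-O2 at the transition state is 0.02 Å shorter than the calculated value and counts as a hit. Even so, the two partial bonds are less alike in length than the forecaster expected.

Lengths alone do not tell me how far each bond has come. I need bond orders. A word on definitions: the bond orders are of Wiberg's kind, in the IAO basis and the charges are IAO charges, at B3LYP-D3(BJ)/def2-SVP. The saddle point carries a bond order of 0.31 for C6-C5 at the transition state and a bond order of 0.40 for C6-O2. The two bonds of the bridge show a bond order of 1.43 for C8-O2 and a bond order of 1.35 for C8-C5. In terms of progress, C6-C5 stands at 33% of its change in bond order, and C6-O2 stands at 61% of its change in bond order. I also note that on average the two forming and breaking bonds stand at 47% of their change in bond order. Where on the path does this structure sit? The blind forecast that the transition state would be central holds: the saddle point is central.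

I check what kind of stationary point it is. The frequencies yield a single imaginary frequency of 781i cm-1. In that mode, of the stretching of the two forming and breaking bonds in the imaginary mode, C6-O2 makes up 62%. As for the course, the path runs in one stage.

The charges come next, each atom beside itself. C6 has a charge of 0.58 e on C6 at the reactant end of the path and a charge of 0.50 e on C6 at the transition state. On these charges, the forecaster's guess that positive character would build up on C6 does not hold. For the oxygen I read a charge of -0.33 e on O2 at the reactant end of the path and a charge of -0.42 e on O2 at the transition state. C5 goes with a charge of 0.03 e on C5 at the reactant end of the path and a charge of -0.10 e on C5 at the transition state.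

Only the energies are left. The convention: what follows is electronic energy at ωB97M-V/def2-TZVP on geometries from B3LYP-D3(BJ)/def2-SVP in the gas phase wherever nothing else is named, with each barrier counted from the minimum at the reactant end of the path. Between the two minima the computed result is a -11.7 kcal/mol reaction energy in electronic energy between the minima at the two ends of the path at ωB97M-V/def2-TZVP//B3LYP-D3(BJ)/def2-SVP in the gas phase.

How high is the climb? I look at the other levels too. One of them has a 61.0 kcal/mol barrier in electronic energy above the minimum at the reactant end of the path at B3LYP-D3(BJ)/def2-SVP in the gas phase. Another has a 66.2 kcal/mol barrier in electronic energy above the minimum at the reactant end of the path at M06-2X/def2-TZVP//B3LYP-D3(BJ)/def2-SVP in the gas phase. The value to be judged is a 62.4 kcal/mol barrier in electronic energy above the minimum at the reactant end of the path at ωB97M-V/def2-TZVP//B3LYP-D3(BJ)/def2-SVP in the gas phase. For this height, the blind forecast of 36.0 kcal/mol for the barrier in electronic energy above the minimum at the reactant end of the path at ωB97M-V/def2-TZVP//B3LYP-D3(BJ)/def2-SVP in the gas phase lies 26.4 kcal/mol under the calculated value.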